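How far does the barrier of this step differ from one level of theory to the next?

Two bonds have to be made in `[BH3-:7][NH3+:8].C[C:1](c1cccc(C(F)(F)F)c1)=[O:4]>>[BH2:7][NH2:8].C[C@@H:1](c1cccc(C(F)(F)F)c1)[OH:4]`: H8-O4 and H7-C1. Two have to be broken: H8-N8 and B7-H7. So H7 passes from boron to the carbonyl carbon, H8 passes from nitrogen to the carbonyl oxygen, and C1-O4 drops to a single bond. As drawn, from left to right, this step is a transfer of two hydrogens from an amine borane to a carbonyl group. Look at the two sides as drawn. On the left, boron carries a formal negative charge and nitrogen a formal positive one; on the right, both are neutral. C1 bears a methyl group and a benzene ring with a trifluoromethyl group, and both stay on it in the alcohol.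

Now to your question. The saddle point and the minima on both sides were optimised at B3LYP-D3(BJ)/def2-SVP. Every other level you meet in this answer is a single point on those geometries, so the structures stay as they are and only the energy is evaluated anew. That leaves three things open. How high is the barrier at the geometry's own level? What does each other level give for this saddle point? And what reaction energy goes with each?

One convention comes in here: barriers are counted from the separated molecules; unless something else is named they are given in electronic energy, in the gas phase, at B3LYP-D3(BJ)/def2-SVP. The optimised saddle point has a barrier in electronic energy above the separated molecules at B3LYP-D3(BJ)/def2-SVP in the gas phase that comes to 2.5 kcal/mol. The step from the left side to the right comes with a reaction energy of -16.3 kcal/mol in electronic energy between the separate, relaxed molecules of the two sides at B3LYP-D3(BJ)/def2-SVP in the gas phase.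

Let us keep the basis set of the optimisation for the next single point, which yields a barrier in electronic energy above the separated molecules at B3LYP/def2-SVP//B3LYP-D3(BJ)/def2-SVP in the gas phase that comes to 8.1 kcal/mol. For the step as a whole, the same single point has a reaction energy of -16.0 kcal/mol in electronic energy between the separate, relaxed molecules of the two sides at B3LYP/def2-SVP//B3LYP-D3(BJ)/def2-SVP in the gas phase. In electronic energy in the gas phase, the change from B3LYP-D3(BJ)/def2-SVP to B3LYP/def2-SVP//B3LYP-D3(BJ)/def2-SVP raises the barrier, counted from the separated molecules, by 5.5 kcal/mol.

Now return to the functional of the optimisation and give it a second basis set. That single point yields a barrier in electronic energy above the separated molecules at B3LYP-D3(BJ)/def2-TZVP//B3LYP-D3(BJ)/def2-SVP in the gas phase that comes to 5.7 kcal/mol. Beside it stands a reaction energy of -17.3 kcal/mol in electronic energy between the separate, relaxed molecules of the two sides at B3LYP-D3(BJ)/def2-TZVP//B3LYP-D3(BJ)/def2-SVP in the gas phase. In electronic energy in the gas phase, the change from B3LYP-D3(BJ)/def2-SVP to B3LYP-D3(BJ)/def2-TZVP//B3LYP-D3(BJ)/def2-SVP raises the barrier, counted from the separated molecules, by 3.1 kcal/mol.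

Keep that second basis set and take another functional. Next comes a barrier in electronic energy above the separated molecules at PBE0-D3(BJ)/def2-TZVP//B3LYP-D3(BJ)/def2-SVP in the gas phase that comes to 2.1 kcal/mol. For the step as a whole there is a reaction energy of -17.7 kcal/mol in electronic energy between the separate, relaxed molecules of the two sides at PBE0-D3(BJ)/def2-TZVP//B3LYP-D3(BJ)/def2-SVP in the gas phase. In electronic energy in the gas phase, the change from B3LYP-D3(BJ)/def2-SVP to PBE0-D3(BJ)/def2-TZVP//B3LYP-D3(BJ)/def2-SVP moves the barrier, counted from the separated molecules, by 0.4 kcal/mol, which counts as about the same.

The remaining level has a functional and a basis set of its own. Its single point yields a barrier in electronic energy above the separated molecules at M06-2X/6-31G(d)//B3LYP-D3(BJ)/def2-SVP in the gas phase that comes to 6.5 kcal/mol. With it goes a reaction energy of -16.7 kcal/mol in electronic energy between the separate, relaxed molecules of the two sides at M06-2X/6-31G(d)//B3LYP-D3(BJ)/def2-SVP in the gas phase. In electronic energy in the gas phase, the change from B3LYP-D3(BJ)/def2-SVP to M06-2X/6-31G(d)//B3LYP-D3(BJ)/def2-SVP raises the barrier, counted from the separated molecules, by 3.9 kcal/mol.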